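`C[CH:7]=[C:3](O)O.[H]/N=[C:4](/C)[NH2:5]`

Two hydroxyl groups sit on C3, a methyl group sits next door on C7, and a methyl group and an imine nitrogen sit on C4 beside the amino nitrogen N5, as you can read off the drawn reaction `C[CH:7]=[C:3](O)O.[H]/N=[C:4](/C)[NH2:5]>>[H]/N=[C:4](/C)[CH:7](C)[C:3](O)(O)[NH2:5]`. A class here gathers steps in which the same bonds change; in this step a carbon-carbon bond forms, a carbon-nitrogen bond forms, a carbon-nitrogen bond breaks and a carbon-carbon double bond becomes a single bond; its fellow members are steps that start from two molecules, from a public data set, recomputed here. The sorting looks at the changing bonds and at which of them share an atom, at nothing beyond in the molecules; the members hold up to 10 non-hydrogen atoms.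

What are your two molecules? The one holding C3 and C7 is a three-carbon alkene: C3 is its end carbon, and C7, its middle carbon, bears a hydrogen as well as the methyl group. The other is acetamidine, with C4 as its central carbon. Which bonds change? C4-N5 breaks, and N5 stays in play: N5-C3 forms, and C4-C7 forms in the same step. C3-C7 drops to a single bond. What do the reacting atoms make at the saddle point? They form a ring of four atoms, running C3, C7, C4, N5. And what is new in the product? C3 now bears the amino group N5 beside its two hydroxyl groups, and C4 bears C7 in the place of N5. C7 is now a saturated carbon, joined to both C3 and C4.

Electronic energies in the gas phase, barriers from the separated molecules; both levels on geometries from B3LYP-D3(BJ)/def2-SVP. At B3LYP-D3(BJ)/def2-SVP this step's barrier is 49.6 kcal/mol, at ωB97M-V/def2-TZVP 52.9 kcal/mol: a move by +3.3 kcal/mol. In its class, 217 steps computed alike, the same change comes to +3.7 kcal/mol in the median and to between +2.1 kcal/mol and +5.5 kcal/mol in eight of ten: this step lies inside that span. For a next step computed alike expect the barrier at ωB97M-V/def2-TZVP within 1.8 kcal/mol of its barrier at B3LYP-D3(BJ)/def2-SVP plus the class's median: of the steps counted, eight of ten or more bear that out. If nothing is added, this step's barrier at B3LYP-D3(BJ)/def2-SVP is 3.3 kcal/mol off the one at ωB97M-V/def2-TZVP; with the median added the sum reads 53.3 kcal/mol and misses by 0.4 kcal/mol: within the allowance. The 217 steps counted include this step.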